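Two bonds have to be made in `[CH:8]#[N+:3][CH2-:6].COC(OC)[C:1]#[CH:4]>>COC(OC)[C:1]1=[CH:4][CH:8]=[N:3][CH2:6]1`: C8-C4 and C6-C1, and none has to be broken. The step drawn here, read from left to right, is a 1,3-dipolar cycloaddition of a nitrile ylide to an alkyne. On the left, C8 carries one hydrogen and is triply bonded to N3, the atom with the formal positive charge. N3 is also bonded to C6, a methylene end with the formal negative charge. The other partner has its triple bond between C1 and C4: C4 carries one hydrogen, and C1 carries the dimethoxymethyl group, a carbon with two methoxy groups and one hydrogen on it. The two ends of each partner therefore differ, and each new bond has its own pair of atoms: C8 goes to C4, and C6 goes to C1. Once both bonds stand, C1, C4, C8, N3 and C6 make up a five-membered ring, and the dimethoxymethyl group stays outside it on C1. C4-C1 and C8-N3 are each drawn as a triple bond on the left and as a double bond on the right. The drawn ring carries no formal charge. From the drawing alone, the height of the path and the order of events at the two new bonds stay open.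

Unless something else is named, an energy here is an electronic energy at B3LYP-D3(BJ)/def2-SVP in the gas phase, and a barrier is counted from the complex of the two partners. By bond order is meant the Wiberg bond order in the IAO basis. How high is the climb? The path passes over a barrier in electronic energy above the complex of the two partners at B3LYP-D3(BJ)/def2-SVP in the gas phase that comes to 9.8 kcal/mol. Beside it stands a barrier in electronic energy above the complex of the two partners at ωB97M-V/def2-TZVP//B3LYP-D3(BJ)/def2-SVP in the gas phase that comes to 10.9 kcal/mol. Where on the path does the transition state lie? The transition state comes at 27% of the stretch of the path in which the bonds change. Progress at the bonds gives a second reading of the same point. Judged by how far the bond changes have come at the transition state, 19% on average (under 40% early, over 60% late), the transition state is early; the per cent of the stretch says where it lies on the way, which is another measure. How do C8-C4 and C6-C1 stand against each other at the transition state? At the transition state, C8-C4 and C6-C1 are about equally far along. The path has a single stage.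

The atoms to watch next are C8, C4, C6 and C1. 48% into the stretch of the path in which the bonds change, the electronic energy at B3LYP-D3(BJ)/def2-SVP in the gas phase stands at 1.3 kcal/mol above the complex of the two partners; C8-C4 is 2.21 Å long (bond order 0.51), C6-C1 is 2.20 Å long (0.49). Do C6-C1 and C8-C4 change together or one after the other? Along the path C6-C1 and C8-C4 change together. In the same stretch, C6-C1 reaches half of its change at 49% of the stretch of the path in which the bonds change, and C8-C4 reaches half of its change at 52% of that stretch. Attention returns to C8-C4 and C6-C1. 98% into the stretch of the path in which the bonds change, the electronic energy at B3LYP-D3(BJ)/def2-SVP in the gas phase stands at 73.9 kcal/mol below the complex of the two partners; C8-C4 is 1.59 Å long (bond order 1.04), C6-C1 is 1.62 Å long (0.96). At 98% of that stretch the path is not yet at its end: the energy there lies 16.4 kcal/mol above the minimum at the product end of the path. The path as a whole has a reaction energy in electronic energy between the minima at the two ends of the path at B3LYP-D3(BJ)/def2-SVP in the gas phase that comes to -90.3 kcal/mol.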